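A: In `CC(C)(C)[C:7]1=[C:5](Cl)[CH2:9][C:8](=[O:1])[CH2:4]1>>CC(C)(C)[C:7]([C:5](Cl)=[CH2:9])=[CH2:4].[C-:8]#[O+:1]` two bonds have to break, C9-C8 and C4-C8, and no bond forms between atoms that were apart.

B: Do both of those bonds end at the same carbon?

A: Yes, at C8, the carbonyl carbon. In `CC(C)(C)[C:7]1=[C:5](Cl)[CH2:9][C:8](=[O:1])[CH2:4]1` it stands in a five-membered ring between the two methylene carbons, C9 and C4, and its one partner outside the ring is O1.

B: What is left of the ring once C8 has gone?

A: A chain of four carbons: C9, C5, C7 and C4. C5 bears the chlorine, C7 bears the tert-butyl group, and those two carbons share the ring double bond of the reactant.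

B: Then the bonds along that chain have to be rewritten. Which ones?

A: C9-C5 rises to a double bond. C7-C4 rises to a double bond. C5-C7 drops to a single bond. The ring alkene has become the diene `[CH2:9]=[C:5](Cl)[C:7](=[CH2:4])C(C)(C)C`, with methylene ends at C9 and C4.

B: Do the substituents take part in any bond change?

A: No bond to the chlorine or to the tert-butyl group changes as drawn.

B: And the fragment that leaves?

A: C8 and O1 leave as carbon monoxide, `[C-:8]#[O+:1]`. The double bond of the ketone becomes a triple bond, and the drawing now carries formal charges: minus on C8, plus on O1.

B: So one molecule gives two, with six bonds changing in the step. How high is the saddle point between these structures?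

A: Each number in a solvent rests on single points at the gas-phase geometries, in electronic energy at B3LYP-D3(BJ)/def2-SVP, and is set against the gas phase; the barrier is counted from the minimum at the reactant end of the path; up to 0.5 kcal/mol counts as about the same.

A: The calculation gives this step a barrier of 57.5 kcal/mol in the gas phase.

B: The chlorine on C5 and the tert-butyl group on C7 stay attached in the diene.

A: In the conductor-like model acetonitrile raises the barrier by 2.2 kcal/mol and toluene raises it by 1.2 kcal/mol.

B: In SMD acetonitrile raises the barrier by 4.2 kcal/mol and toluene raises it by 3.3 kcal/mol.

A: For toluene SMD leaves the barrier 2.1 kcal/mol above the conductor-like model's, the larger of the two gaps between the models.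

B: Charges are IAO charges.

A: The labelled atoms are the five carbons of the ring, C4, C5, C7, C8 and C9, and the carbonyl oxygen O1; at them C9-C8 and C4-C8 break, C9-C5 rises to a double bond, C7-C4 rises to a double bond, C5-C7 drops to a single bond, and C8-O1 becomes a triple bond.

B: The labelled atoms bear 0.42 e less charge, whatever its sign, at the transition state than at the reactant end of the path.

A: Of every 100 steps computed alike whose labelled atoms bear over 0.10 e less charge, signs aside, at the transition state, acetonitrile in the conductor-like model lowers the barrier in 31, leaves it about the same in 35 and raises it in 34: this step is one of the 34 with the higher barrier; in SMD acetonitrile raises this step's barrier.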